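How high is the barrier of the step below, and where along its path does the saddle point stand?

The step as drawn is `COC(=O)[CH:1]=[N+:9]=[N-:4].C[N:2]=[CH2:7]>>COC(=O)[C@@H:1]1[N:9]=[N:4][N:2](C)[CH2:7]1`. As drawn, from left to right, this step is a 1,3-dipolar cycloaddition of a diazo compound to an imine. Partner A is `COC(=O)[CH:1]=[N+:9]=[N-:4]`, which bears C1, N4 and N9, and partner B is `[CH2:7]=[N:2]C`, which bears N2 and C7.

The ester group sits on C1, which also carries one hydrogen. N2 carries a methyl group, and C7 is a methylene end. Two bonds form, C1-C7 and N4-N2. C1-N9 drops to a single bond, and C7-N2 drops to a single bond. The product ring holds five atoms: C1, N9, N4, N2 and C7. Does the path pause at an intermediate between the two sides? The path has a single stage.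

How long are the new bonds at the saddle point, and how far has each come? The bond orders are of Wiberg's kind, in the IAO basis and the charges are IAO charges, at B3LYP-D3(BJ)/def2-SVP. The optimised structure has C1-C7 at 2.07 Å and N4-N2 at 2.10 Å at the transition state. The finished ring has a C1-C7 distance of 1.54 Å at the product end of the path and an N4-N2 distance of 1.35 Å. In bond order, the bond order of C1-C7 at the transition state, 0.46, is larger than that of N4-N2, 0.36. C1-C7 has covered 46% of the way to its product bond order at the transition state, and N4-N2 has covered 31% of the way to its product bond order. On average the two forming bonds stand at 38% of their change in bond order, and the saddle point is early. What of the bonds that the partners bring with them? The same structure has a bond order of 1.14 for C1-N9 at the transition state, a bond order of 1.52 for C7-N2 and a bond order of 2.32 for N9-N4.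

Which partner gives up charge? Partner A has given up 0.08 e of charge at the transition state, and partner B has taken up 0.08 e of charge at the transition state. The carbon end of partner A has -0.27 e on C1 at the reactant end of the path and then -0.17 e on C1 at the transition state.

What does it cost to bend each partner into shape, and what does the climb come to? Barriers are counted from the separated molecules; unless something else is named they are given in electronic energy, in the gas phase, at PBE0-D3(BJ)/def2-TZVP//B3LYP-D3(BJ)/def2-SVP. For the bending, the electronic distortion energy of partner A at B3LYP-D3(BJ)/def2-SVP in the gas phase, 27.6 kcal/mol, is larger than that of partner B, 9.3 kcal/mol. Against these costs stands an electronic interaction energy of -18.8 kcal/mol between the two distorted partners at the transition state at B3LYP-D3(BJ)/def2-SVP in the gas phase. The calculation puts the climb at an 18.9 kcal/mol barrier in electronic energy above the separated molecules at PBE0-D3(BJ)/def2-TZVP//B3LYP-D3(BJ)/def2-SVP in the gas phase. Where does the step end? The ring closes with a reaction energy in electronic energy between the separate, relaxed molecules of the two sides at PBE0-D3(BJ)/def2-TZVP//B3LYP-D3(BJ)/def2-SVP in the gas phase that comes to -27.6 kcal/mol.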